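A: The forecaster saw the structures, the bonds that change, the level and the medium. It saw no number of the calculation.

B: Then start there. What is drawn?

A: The step as drawn is `CCC[C:3]1=[CH:5][C@H:6](C)[N:2]=[N:1][CH2:7]1>>CCC[C:3](/[CH:5]=[CH:6]/C)=[CH2:7].[N:2]#[N:1]`.

B: Read the reactant for me.

A: The reactant is a six-membered ring with two nitrogen atoms side by side. The ring holds N1-N2 and C5-C3 as its double bonds. C6 carries a methyl group, C3 carries a propyl group, and C7 is a methylene.

B: Which bonds must change?

A: C6-N2 and C7-N1 break. C6-C5 and C3-C7 rise to double bonds, C5-C3 drops to a single bond, and N1-N2 rises to a triple bond.

A: The step drawn here, read from left to right, is a retro-Diels-Alder loss of dinitrogen from a 3,6-dihydropyridazine to a diene.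

B: What did the forecaster make of the barrier from that?

A: The forecaster reasoned that dinitrogen would be an exceptionally stable fragment to lose. It expected the conjugated diene to add to the driving force. It concluded that both should ease the barrier.

B: And the two breaking bonds?

A: The forecaster argued that an unsymmetrical ring should cleave unevenly. It reasoned that the methyl group on C6 should stabilise developing radical or cationic character better than the methylene at C7 could. It expected C6-N2 to stretch past C7-N1 at the transition state.

B: Where on the path did it place that point?

A: The forecaster pictured both bonds strongly stretched and the nitrogen-nitrogen bond only partway to triple character. It concluded that the transition state should be central.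

B: Now the calculation. How high is the climb?

A: First the convention: barriers are counted from the minimum at the reactant end of the path; unless something else is named they are given in free energy (low modes after Grimme, 1 M), in the gas phase, at ωB97M-V/def2-TZVP//B3LYP-D3(BJ)/def2-SVP. The calculation places the whole step at a -43.0 kcal/mol reaction energy in free energy (low modes after Grimme, 1 M) between the minima at the two ends of the path at ωB97M-V/def2-TZVP//B3LYP-D3(BJ)/def2-SVP in the gas phase.

B: Does a continuum around the molecule matter?

A: Going from the gas phase to the SMD (solvation model based on density) continuum model of toluene at B3LYP-D3(BJ)/def2-SVP, in electronic energy, raises the barrier, counted from the reactant at its lowest located minimum, by 1.2 kcal/mol. With the polar medium, going from the gas phase to the SMD (solvation model based on density) continuum model of acetonitrile at B3LYP-D3(BJ)/def2-SVP, in electronic energy, raises the barrier, counted from the reactant at its lowest located minimum, by 2.4 kcal/mol.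

B: And the free-energy barrier across the functionals?

A: Keeping the structures of the saddle point and of the minima on both sides as B3LYP-D3(BJ)/def2-SVP gave them, the barrier in free energy (low modes after Grimme, 1 M) above the minimum at the reactant end of the path in the gas phase is 7.1 kcal/mol at B3LYP-D3(BJ)/def2-SVP, 5.6 kcal/mol at B3LYP-D3(BJ)/def2-TZVP, 10.9 kcal/mol at PBE0-D3(BJ)/def2-SVP, 11.2 kcal/mol at ωB97X-D/def2-TZVP and 10.7 kcal/mol at ωB97M-V/def2-TZVP. The blind forecast of 27.0 kcal/mol for the barrier in free energy (low modes after Grimme, 1 M) above the minimum at the reactant end of the path at ωB97M-V/def2-TZVP//B3LYP-D3(BJ)/def2-SVP in the gas phase lies 16.3 kcal/mol over the calculated value.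

B: Take the bond to the methyl-bearing carbon.

A: The optimised structures have C6-N2 measuring 1.52 Å at the reactant end of the path and C6-N2 measuring 1.85 Å at the transition state. The forecast of 2.15 Å for C6-N2 is 0.30 Å longer than the calculated value.

B: The methylene side?

A: There the geometry has C7-N1 measuring 1.50 Å at the reactant end of the path and C7-N1 measuring 1.81 Å at the transition state. The forecast of 2.00 Å for C7-N1 is 0.19 Å longer than the calculated value. C6-N2 at the transition state, 1.85 Å, is longer than C7-N1, 1.81 Å.

B: How far has each bond come at that point?

A: A word on the measure: bond orders are Wiberg bond orders in the IAO basis and charges are IAO charges, at B3LYP-D3(BJ)/def2-SVP. Along the path the bonds change in one stage, and along the path C6-N2 and C7-N1 change together. The breaking pair shows a C6-N2 bond order of 0.56 at the transition state and a C7-N1 bond order of 0.61. The carbon frame has a C6-C5 bond order of 1.27, a C3-C7 bond order of 1.25 and a C5-C3 bond order of 1.55. The nitrogen pair has an N1-N2 bond order of 2.34.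

B: As progress along the way?

A: C6-N2 has covered 40% of the way to its product bond order, and C7-N1 has covered 36% of the way to its product bond order. On average the two breaking bonds stand at 38% of their change in bond order. The blind forecast that the transition state would be central does not hold: the transition state is early.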